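Which bonds change in `C[C:4]1=[C:2](C)[C@H:3](c2cccnc2)[C:1]1=O>>C[C:4](/[C:2](C)=[CH:3]\c1cccnc1)=[C:1]=O`, and what barrier does this step carry in each of two calculations on the same geometries? C1-C3 has to break, and the drawing shows no new bond between atoms that were previously unbonded. The step drawn here, read from left to right, is an electrocyclic ring opening of a cyclobutenone to a vinylketene. The reactant `C[C:4]1=[C:2](C)[C@H:3](c2cccnc2)[C:1]1=O` has a four-membered carbon ring made up of C1, C3, C2 and C4. C1 is the carbonyl carbon, bonded to C3 and C4 in the ring and double-bonded to oxygen. C4 and C2 share the ring double bond, and each bears a methyl group. C3 is the saturated ring carbon, a stereocentre bearing a hydrogen and a pyridine ring attached at its carbon two bonds from the ring nitrogen. When C1-C3 breaks, the ring opens to the chain `C[C:4](=[C:1]=O)/[C:2](C)=[CH:3]\c1cccnc1`. C1-C4 rises to a double bond, and C1, the ketene carbon, bears oxygen and C4 alone. C4-C2 drops to a single bond. C2-C3 rises to a double bond, a new alkene whose C3 end bears the hydrogen and the pyridine ring and whose C2 end bears its methyl group and C4. Both barriers are electronic energies in the gas phase, counted from the minimum at the reactant end of the path, on geometries from B3LYP-D3(BJ)/def2-SVP. This step's barrier reads 26.6 kcal/mol at B3LYP-D3(BJ)/def2-SVP and 30.7 kcal/mol at ωB97M-V/def2-TZVP, a move by +4.1 kcal/mol. The 127 steps of its class computed alike show +4.1 kcal/mol in the median for that change, eight of ten between +2.9 kcal/mol and +5.2 kcal/mol: this step lies inside that span. For a next step computed alike, put the ωB97M-V/def2-TZVP barrier at the B3LYP-D3(BJ)/def2-SVP barrier plus the class's median, allowance 1.2 kcal/mol: the sum lay that near in eight of ten or more of the steps counted. With no median added, this step's two barriers, 26.6 kcal/mol and 30.7 kcal/mol, are 4.1 kcal/mol apart; counting the median in, the sum is 30.7 kcal/mol, the distance 0.0 kcal/mol: within the allowance. This step is itself among the 127 steps counted.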